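Question: in the step `O[CH-:4][NH+:1]=[CH2:6].C[CH2:7]O>>C[CH:7](O)[CH:4](O)[NH:1][CH3:6]`, which bonds change between the named atoms, and what margin belongs on the barrier of a further step of its class?

Answer: the groups at the reacting atoms can be read straight from the drawing. In `O[CH-:4][NH+:1]=[CH2:6]`, C4 carries a hydroxyl group, a hydrogen and a formal negative charge, and it is bonded to N1, which carries a hydrogen and a formal positive charge; C6 is a methylene end doubly bonded to N1. In ethanol, `C[CH2:7]O`, C7 carries the hydroxyl group and the methyl group, and H7 is one of its two hydrogens. A class here gathers steps in which the same bonds change; in this step a carbon-carbon bond forms, a carbon-hydrogen bond forms, a carbon-hydrogen bond breaks and a carbon-nitrogen double bond becomes a single bond; its fellow members are steps that start from two molecules, from a public data set, recomputed here. The sorting looks at the changing bonds and at which of them share an atom, at nothing beyond in the molecules; the members hold up to 10 non-hydrogen atoms.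

Ethanol reacts through C7 alone, and the charged molecule reacts at both of its carbons: C4 bonds to C7, while C6 takes H7 from that same carbon. In the same step, C4-C7 forms, C6-H7 forms and C7-H7 breaks. The product is `[CH3:6][NH:1][CH:4](O)[CH:7](C)O`: C4 now bears C7, and C7 bears C4 where H7 stood. C6 is now a methyl group on N1, and N1 is a neutral amine nitrogen with no formal charge left on either atom.

In this class two molecules meet at the saddle point; level, geometries and harmonic frequencies: B3LYP-D3(BJ)/def2-SVP, gas phase; both barriers count from the separated molecules. To the electronic barrier is added the change in zero-point energy, the energy that a molecule's vibrations keep even at absolute zero. The electronic barrier of this step, 18.4 kcal/mol, becomes 17.8 kcal/mol with zero-point energy: the correction amounts to -0.6 kcal/mol. 64 steps of the class are counted: their median correction is -0.9 kcal/mol, and four of five run from -1.6 kcal/mol to -0.2 kcal/mol; this step's correction lies inside that range. For a further step of the class: its electronic barrier less 0.9 kcal/mol, margin 0.7 kcal/mol: enough in at least four of five counted steps. What the median correction gives here, 17.5 kcal/mol, misses the computed 17.8 kcal/mol by 0.3 kcal/mol: inside the margin.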